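What happens to the barrier of this step, `C[C:5](C)=[S+:6][O-:7].FC(F)(F)[C:4]#[C:3]C(F)(F)F>>C[C:5]1(C)[S:6][O:7][C:3](C(F)(F)F)=[C:4]1C(F)(F)F`, when the same structures are taken to other levels of theory?

Start with the bonds. Two new bonds have to form: C5-C4, from the carbon bearing the two methyl groups to one alkyne carbon, and O7-C3, from the oxygen to the other alkyne carbon. As drawn, nothing breaks outright. C5-S6 drops to a single bond, and C4-C3 goes from the triple bond of the alkyne to a double bond.

Now look at the atoms around those bonds. In the first reactant, C5 carries its two methyl groups and is double-bonded to S6. S6 bears a formal plus charge and is bonded to O7, which bears a formal minus charge. In the second reactant, C3 and C4 each carry a trifluoromethyl group. In the product, C5, S6, O7, C3 and C4 make up a five-membered ring, and the formal charges are gone.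

As drawn, from left to right, this step is a 1,3-dipolar cycloaddition of a sulfine (a thiocarbonyl oxide) to an alkyne.

At the saddle point the reacting atoms form a ring of five atoms. That saddle point and the minima on both sides were optimised at B3LYP-D3(BJ)/def2-SVP, and every other level here is a single point on those geometries. Two questions are open. What does the dispersion term do to the barrier? And what does the change of basis set to B3LYP-D3(BJ)/def2-TZVP do?

One convention is needed for all that comes: energies are given in electronic energy at B3LYP-D3(BJ)/def2-SVP in the gas phase, unless something else is named, and a barrier is counted from the separated molecules. Begin with the dispersion term: at B3LYP-D3(BJ)/def2-SVP, in electronic energy, the D3(BJ) dispersion term lowers the barrier, counted from the separated molecules, by 9.3 kcal/mol. Now the basis set: in electronic energy in the gas phase, the change from B3LYP-D3(BJ)/def2-SVP to B3LYP-D3(BJ)/def2-TZVP//B3LYP-D3(BJ)/def2-SVP raises the barrier, counted from the separated molecules, by 9.9 kcal/mol.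

How high is the barrier itself at each level? With the saddle point and the minima on both sides kept as optimised at B3LYP-D3(BJ)/def2-SVP, the barrier in electronic energy above the separated molecules in the gas phase comes to 4.7 kcal/mol at B3LYP-D3(BJ)/def2-SVP, 13.9 kcal/mol at B3LYP/def2-SVP and 14.5 kcal/mol at B3LYP-D3(BJ)/def2-TZVP.

Now the energy of the whole step, from the reactants to the product. The calculation has a reaction energy of -65.9 kcal/mol in electronic energy between the separate, relaxed molecules of the two sides at B3LYP-D3(BJ)/def2-SVP in the gas phase. The next single point brings a reaction energy of -56.6 kcal/mol in electronic energy between the separate, relaxed molecules of the two sides at B3LYP/def2-SVP//B3LYP-D3(BJ)/def2-SVP in the gas phase. The remaining one brings a reaction energy of -45.0 kcal/mol in electronic energy between the separate, relaxed molecules of the two sides at B3LYP-D3(BJ)/def2-TZVP//B3LYP-D3(BJ)/def2-SVP in the gas phase.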